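Student: The dimethylamino group ends up on a different carbon in this rearrangement. How does it get there?

A good place to begin is the drawing of the starting molecule, `C=[C-:4]/[NH+:7]=[N:5]\[CH2:1][N:9](C)C`. Read it from the left. A terminal methylene group is double-bonded to C4, and C4 carries a formal negative charge. C4 is bonded to N7, which bears a hydrogen and a formal positive charge. N7 is double-bonded to N5, N5 is joined to the methylene carbon C1, and C1 holds N9, the nitrogen of the dimethylamino group with its two methyl groups.

Now read the product, `C=[C:4]([N:9](C)C)[NH:7][N:5]=[CH2:1]`. N9 sits on C4, and the formal charges are gone. N7 still carries its hydrogen and is drawn with single bonds to both neighbours. C1 is now a terminal methylene group, double-bonded to N5.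

Set the two drawings side by side and read off what changes. N9-C4 forms. N9-C1 breaks. C1-N5 rises to a double bond. Count the atoms that take part: C4, N7, N5, C1 and N9. They make a ring of five atoms at the transition state, and the amino nitrogen passes from one end of the chain to the other inside that ring.

That leaves three questions the drawings cannot settle. How high is the barrier? Where on the path does the transition state lie? Does N9 take hold of C4 and let go of C1 in one motion, or does one of these events come first?

To answer them we walk along the path from the reactant end, and two conventions are needed for that. For the energies, unless something else is named, an energy here is an electronic energy at B3LYP-D3(BJ)/def2-SVP in the gas phase, and a barrier is counted from the minimum at the reactant end of the path. For the bonding, bond orders are Wiberg bond orders in the IAO basis and charges are IAO charges.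

On the climb, keep your eye on the distance between N9 and C4, and on the bond that still ties N9 to C1. The calculation places a point here: 25% into the stretch of the path in which the bonds change, the electronic energy at B3LYP-D3(BJ)/def2-SVP in the gas phase stands at 8.8 kcal/mol above the minimum at the reactant end of the path; N9-C4 is 1.93 Å long (bond order 0.40), N9-C1 is 1.50 Å long (0.91).

The top of the path is close by. According to the calculation, the transition state comes at 30% of the stretch of the path in which the bonds change. The calculation gives for it a 9.3 kcal/mol barrier in electronic energy above the minimum at the reactant end of the path at B3LYP-D3(BJ)/def2-SVP in the gas phase. On the same geometries the second method gives a 6.7 kcal/mol barrier in electronic energy above the minimum at the reactant end of the path at ωB97M-V/def2-TZVP//B3LYP-D3(BJ)/def2-SVP in the gas phase.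

Beyond the top, look at the same two bonds again. N9 now has four partners to consider: its two methyl groups, C4 and C1. How is it shared between the two carbons of the chain? The calculation finds that 51% into the stretch of the path in which the bonds change, the electronic energy at B3LYP-D3(BJ)/def2-SVP in the gas phase stands at 0.4 kcal/mol above the minimum at the reactant end of the path; N9-C4 is 1.57 Å long (bond order 0.86), N9-C1 is 1.66 Å long (0.65).

Compare the two points for yourself, bond by bond, and note what each bond order has done between them. The remaining question is the one about sequence, and the calculation settles it: along the path N9-C4 changes before N9-C1.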